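The forecaster thought of a ring closing when it saw `[CH:7]#[N+:6][CH2-:5].C[C:1](C1CCCC1)=[CH2:4]>>C[C@@:1]1(C2CCCC2)[CH:7]=[N:6][CH2:5][CH2:4]1`. The step drawn here, read from left to right, is a 1,3-dipolar cycloaddition of a nitrile ylide to an alkene. Partner A is `[CH:7]#[N+:6][CH2-:5]`, which bears C5, N6 and C7, and partner B is `[CH2:4]=[C:1](C)C1CCCC1`, which bears C1 and C4.

Reading the drawing: C7 bears one hydrogen and is triple-bonded to N6, and N6 carries the formal plus charge. C5 is a methylene carbon with the formal minus charge, joined to N6. In partner B, C1 bears a methyl group and a cyclopentyl ring, and C4 is the terminal methylene of the double bond. C7-C1 and C5-C4 are the bonds that form, in the same step, and C1-C4 drops to a single bond. In the product the ring runs C1, C7, N6, C5, C4 and back to C1, with a double bond between C7 and N6. C1 keeps its methyl group and its cyclopentyl ring.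

Now the blind forecast. The forecaster pictured partner A reacting mainly through its highest occupied orbital. It reasoned, probably mistakenly, that C5 would be the most nucleophilic site of partner A; in a simple nitrile ylide that site is usually the nitrile carbon, C7. It thought C4 would be the most accessible and, probably mistakenly, the most electrophilic site of partner B; the terminal carbon of such an alkene is usually its nucleophilic end. The forecaster argued that the methyl group and the cyclopentyl ring would push electron density toward C4. It judged C1 to be the more substituted carbon, and, following its premise about C5, it expected C7 to be the less reactive end of partner A. The forecaster concluded that C5-C4 should run ahead of C7-C1 at the transition state. It expected C5-C4 to be clearly shorter than C7-C1.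

For the barrier, the forecaster reasoned that partner A would be a reactive dipole. It thought partner B would be unactivated but not deactivated. Starting from the preformed complex should cost extra free energy for ordering the two partners. The alkyl groups at C1 should add a further cost as partner A came over that carbon. The forecaster inferred its barrier figure from those costs. It also expected a strongly exergonic step that would trade pi bonds for two strong sigma bonds. The transition state should then lie early on the path, with both forming bonds still long beside their final values.

Now the calculation, beginning with the two distances. The product end gives the yardstick, a C7-C1 distance of 1.52 Å at the product end of the path, and the optimised saddle point has a C7-C1 distance of 2.43 Å at the transition state. The forecast of 2.55 Å for C7-C1 is 0.12 Å longer than the calculated value and counts as a hit. The other new bond has the yardstick a C5-C4 distance of 1.55 Å at the product end of the path, and the saddle point carries a C5-C4 distance of 2.45 Å at the transition state. The forecast of 2.20 Å for C5-C4 is 0.25 Å shorter than the calculated value. Laid next to each other, C7-C1 at the transition state, 2.43 Å, and C5-C4, 2.45 Å, are about the same. The forecast that C5-C4 would be clearly shorter than C7-C1 does not hold.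

Next question: how far have the bonds come at that point? For the bond orders, the charges are IAO charges and the bond orders are of Wiberg's kind, in the IAO basis, at B3LYP-D3(BJ)/def2-SVP. The saddle point shows a bond order of 0.23 for C7-C1 at the transition state and a bond order of 0.26 for C5-C4. C7-C1 has covered 24% of the way to its product bond order, and C5-C4 has covered 26% of the way to its product bond order. The two forming bonds have made 25% of their change in bond order on average. The blind forecast that the transition state would be early holds: the saddle point is early. Among the bonds already present, the saddle point has a bond order of 1.65 for C1-C4 at the transition state and a bond order of 1.46 for N6-C5. The path runs in one stage, and along the path C5-C4 and C7-C1 change together.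

Energy now. The setting, unless another is named: free energy (harmonic, 1 M), M06-2X/def2-TZVP//B3LYP-D3(BJ)/def2-SVP, the gas phase, with a barrier measured from the complex of the two partners. What does the saddle point cost each partner? The electronic distortion energy of partner B at B3LYP-D3(BJ)/def2-SVP in the gas phase, 6.7 kcal/mol, is smaller than that of partner A, 11.8 kcal/mol. A side check on the medium: the barrier, counted from the separated molecules, rises by 1.4 kcal/mol on the way from the gas phase into a conductor-like polarizable continuum model of toluene, at B3LYP-D3(BJ)/def2-SVP, in electronic energy. The same check with the other solvent: the barrier, counted from the separated molecules, rises by 2.6 kcal/mol on the way from the gas phase into a conductor-like polarizable continuum model of acetonitrile, at B3LYP-D3(BJ)/def2-SVP, in electronic energy. The whole step carries a reaction energy that comes to -57.6 kcal/mol between the minima at the two ends of the path, in free energy (harmonic, 1 M) at M06-2X/def2-TZVP//B3LYP-D3(BJ)/def2-SVP in the gas phase.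

One question is left: how high is the pass from the complex? One set of structures, the saddle point and the minima on both sides as optimised at B3LYP-D3(BJ)/def2-SVP, gives a barrier in free energy (harmonic, 1 M) above the complex of the two partners in the gas phase of 15.6 kcal/mol at B3LYP-D3(BJ)/def2-SVP, 15.9 kcal/mol at M06-2X/6-31G(d), 17.4 kcal/mol at ωB97M-V/def2-TZVP, 19.1 kcal/mol at ωB97X-D/def2-TZVP and 17.8 kcal/mol at M06-2X/def2-TZVP. The blind forecast of 17.0 kcal/mol for the barrier in free energy (harmonic, 1 M) above the complex of the two partners at M06-2X/def2-TZVP//B3LYP-D3(BJ)/def2-SVP in the gas phase lies 0.8 kcal/mol under the calculated value and counts as a hit.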